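Start with what hangs on the atoms that react in `C[C:4](C)=[N+:9]=[N-:3].C/[CH:1]=[N:6]/C>>C[C:4]1(C)[N:9]=[N:3][N:6](C)[C@@H:1]1C`. C4, the carbon of the diazo compound `C[C:4](C)=[N+:9]=[N-:3]`, carries two methyl groups and bears a double bond to N9. N9 is the middle nitrogen and holds the formal plus charge. N3, at the end of the chain, holds the formal minus charge and bears no group at all. In the imine `C/[CH:1]=[N:6]/C`, C1 carries one methyl group and one hydrogen, and N6 carries one methyl group. Every group on a reacting atom is a methyl group, apart from that one hydrogen on C1. The step drawn here, read from left to right, is a 1,3-dipolar cycloaddition of a diazo compound to an imine.

Now follow the atoms across the arrow. The diazo compound brings a chain of three atoms, C4, N9 and N3, and the imine brings two, C1 and N6. Two new bonds form: C4-C1 joins carbon to carbon, and N3-N6 joins the end nitrogen of the chain to the imine nitrogen. Nothing comes off, and every atom of both partners ends up in the product `C[C:4]1(C)[N:9]=[N:3][N:6](C)[C@@H:1]1C`. The product has a five-membered ring, and reading round it gives C4, N9, N3, N6, C1 and back to C4. C4-N9 drops to a single bond, and C1-N6 drops to a single bond. N9 and N3 are joined by a double bond in the drawing on each side of the arrow. The formal charges of the diazo compound are gone from the product, which is drawn neutral at every atom. C4 keeps its two methyl groups and is now bonded to N9 and C1. C1 keeps its methyl group and its hydrogen and now has four different neighbours, so the product has a stereocentre there, drawn as one configuration. N6 now has three single bonds, to its methyl carbon, to C1 and to N3. The ring of the product carries one methyl group on N6, one on C1 and two on C4.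

Counted from the complex of the two partners, the energies are electronic, at B3LYP-D3(BJ)/def2-SVP in the gas phase; how far a bond has come is measured by the share made of its change in Wiberg bond order from end to end of the path. This step's barrier is 19.9 kcal/mol and its reaction energy -24.1 kcal/mol. The saddle point has C4-C1 at 2.13 Å (bond order 0.43) and N3-N6 at 2.17 Å (bond order 0.32). 36%: so far, on the mean, the two forming bonds have come at the saddle point; over 53 steps of the class, computed alike, the median is 37%, and the middle eight tenths run from 33% to 41%: this step lies inside that span. Halved at the median of their reaction energies, -14.6 kcal/mol, these steps show a median of 34% at the saddle points of the more downhill half and of 40% in the other half: in this class the bonds have come less far at the saddle points of the more downhill steps; this step is of the more downhill half. Its class beside two others computed alike, in the order of their median reaction energies; each gives that median and the median of how far the bonds have come at the saddle points: a 1,3-dipolar cycloaddition of an azomethine imine to an alkyne, 58 steps: -58.4 kcal/mol, 24%; this step's class, 53 steps: -14.6 kcal/mol, 37%; a selenoxide syn elimination, 73 steps: -6.7 kcal/mol, 46%. Over the steps of this step's class the bond in C4-C1's place is the further along at the saddle point in 60 of every 100, the one in N3-N6's place in 0; in 40 the two are level or no call can be made; for this step no call can be made. On a next step of this step's class allow for 4 points to either side of the class's median: eight of ten or more of its steps lie within that; less far the more downhill that next step is.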